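Two new bonds have to be made in `CCC[C:9]#[N+:3][S-:5].CO[C:2](C)=[CH2:8]>>CCC[C:9]1=[N:3][S:5][C@@:2](C)(OC)[CH2:8]1`: C9-C8 and S5-C2. The drawing shows no bond breaking outright: C8-C2 drops to a single bond, and C9-N3, triple on the left, is double on the right. In `CCC[C:9]#[N+:3][S-:5]`, C9 carries a propyl group and is joined to N3, which bears the formal positive charge; N3 is joined in turn to S5, which bears the formal negative charge. In `[CH2:8]=[C:2](C)OC`, C2 carries a methyl group and a methoxy group, and C8 is a methylene end. The new bonds join the two ends of the chain of C9, N3 and S5 to the two alkene carbons: C9 to the methylene end C8, and S5 to the substituted carbon C2. The product `CCC[C:9]1=[N:3][S:5][C@@:2](C)(OC)[CH2:8]1` is a five-membered ring of C9, N3, S5, C2 and C8, in which C2 holds both its methyl group and its methoxy group. As drawn, from left to right, this step is a 1,3-dipolar cycloaddition of a nitrile sulfide to an alkene.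

The drawings give the atoms and the bonds; they give no energy. How high does the saddle point of this step stand above the two molecules, how far does that number differ from one level of theory to another, and what does the reaction energy come to? The saddle point and the minima on both sides were optimised at B3LYP-D3(BJ)/def2-SVP, and each further level named below is a single point on those geometries. Unless something else is named, an energy here is an electronic energy at B3LYP-D3(BJ)/def2-SVP in the gas phase, and a barrier is counted from the separated molecules.

At the head of the series, going from B3LYP-D3(BJ)/def2-SVP to M06-2X/6-31G(d)//B3LYP-D3(BJ)/def2-SVP, in electronic energy in the gas phase, raises the barrier, counted from the separated molecules, by 4.4 kcal/mol. Next in the series, going from B3LYP-D3(BJ)/def2-SVP to M06-2X/def2-TZVP//B3LYP-D3(BJ)/def2-SVP, in electronic energy in the gas phase, raises the barrier, counted from the separated molecules, by 7.3 kcal/mol. Last of the three, going from B3LYP-D3(BJ)/def2-SVP to ωB97X-D/def2-SVP//B3LYP-D3(BJ)/def2-SVP, in electronic energy in the gas phase, raises the barrier, counted from the separated molecules, by 3.8 kcal/mol. Then come the barriers themselves, in the same order of levels, with the geometry's own level at the head. In the calculation, the barrier in electronic energy above the separated molecules in the gas phase, always with the saddle point and the minima on both sides as optimised at B3LYP-D3(BJ)/def2-SVP, comes to 5.6 kcal/mol at B3LYP-D3(BJ)/def2-SVP, 10.1 kcal/mol at M06-2X/6-31G(d), 12.9 kcal/mol at M06-2X/def2-TZVP and 9.5 kcal/mol at ωB97X-D/def2-SVP.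

Now the other end of the path, the ring against the separated molecules. Closing the ring comes with a reaction energy of -40.4 kcal/mol in electronic energy between the separate, relaxed molecules of the two sides at B3LYP-D3(BJ)/def2-SVP in the gas phase. The first of the single points has a reaction energy of -44.1 kcal/mol in electronic energy between the separate, relaxed molecules of the two sides at M06-2X/6-31G(d)//B3LYP-D3(BJ)/def2-SVP in the gas phase. The next one brings a reaction energy of -39.6 kcal/mol in electronic energy between the separate, relaxed molecules of the two sides at M06-2X/def2-TZVP//B3LYP-D3(BJ)/def2-SVP in the gas phase. The last one brings a reaction energy of -45.9 kcal/mol in electronic energy between the separate, relaxed molecules of the two sides at ωB97X-D/def2-SVP//B3LYP-D3(BJ)/def2-SVP in the gas phase.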